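What sits around the reacting atoms? In `C[C:1](=[O:9])[N:5](C)[SiH2:6]c1ccc(Br)cc1` the silicon Si6 is bonded to the amide nitrogen N5, which also carries a methyl group and the carbonyl carbon C1 with its oxygen O9. Si6 bears two hydrogens and a 4-bromophenyl ring. In `C[C:1](=[O:9])[N:5](C)[SiH2:6]C1CCCC1` the group on Si6 is a cyclopentyl ring, and the rest of the molecule is drawn alike.

What must change? The reaction as drawn is `C[C:1](=[O:9])[N:5](C)[SiH2:6]c1ccc(Br)cc1>>C/[C:1]([O:9][SiH2:6]c1ccc(Br)cc1)=[N:5]\C`. Si6-O9 forms and Si6-N5 breaks, N5-C1 rises to a double bond, and C1-O9 drops to a single bond. The silicon moves from nitrogen to oxygen within one molecule, giving `C/[N:5]=[C:1](\C)[O:9][SiH2:6]c1ccc(Br)cc1`. The varied group stands on Si6, an atom that gains one bond and loses another.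

What should that group do to the barrier? The forecaster pictured a saddle point with Si6 bound to N5 and O9 at once. The forecaster reasoned that a group pulling electron density from silicon would ease this expanded coordination. The forecaster argued that an aryl ring with a para halogen would withdraw electron density better than a secondary alkyl group. The forecaster expected the 4-bromophenyl member to have the lower barrier and the cyclopentyl member a somewhat higher one. The forecaster also reasoned that the effect of a single group on silicon would be moderate.

Unless the sentence names something else, read every energy as electronic energy at ωB97M-V/def2-TZVP on geometries from B3LYP-D3(BJ)/def2-SVP in the gas phase and every barrier as measured from the minimum at the reactant end of the path. The blind forecast that the 4-bromophenyl member would have the lower barrier holds: the barrier in electronic energy above the minimum at the reactant end of the path at ωB97M-V/def2-TZVP//B3LYP-D3(BJ)/def2-SVP in the gas phase for the cyclopentyl member, 13.2 kcal/mol, is higher than that for the 4-bromophenyl member, 11.8 kcal/mol. On the size of the gap, the blind forecast of 2.0 kcal/mol for the gap by which the 4-bromophenyl member would lie below the other, both barriers taken in electronic energy above the minimum at the reactant end of the path at ωB97M-V/def2-TZVP//B3LYP-D3(BJ)/def2-SVP in the gas phase, came out 0.6 kcal/mol too large, which counts as a hit.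

How far apart do the two members lie? The barrier in electronic energy above the minimum at the reactant end of the path at ωB97M-V/def2-TZVP//B3LYP-D3(BJ)/def2-SVP in the gas phase of the 4-bromophenyl member lies 1.4 kcal/mol below that of the cyclopentyl member.

What of the two transition states? By bond order is meant the Wiberg bond order in the IAO basis, by charge the IAO charge, at B3LYP-D3(BJ)/def2-SVP. The transition state is central in both members. The group stands on Si6. The bonds to ask about are Si6-O9 and Si6-N5, along with the charges on the atoms they join. The two members are about the same in the share of its change in bond order that Si6-O9 has made, the share of its change in bond order that Si6-N5 has made, the charge on Si6, the charge on N5 and the charge on O9, all at the transition state.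

Where does the step end? The reaction energy in electronic energy between the minima at the two ends of the path at ωB97M-V/def2-TZVP//B3LYP-D3(BJ)/def2-SVP in the gas phase for the cyclopentyl member, 4.8 kcal/mol, and that for the 4-bromophenyl member, 3.9 kcal/mol, are about the same.

Does the gap hang on the method? The cyclopentyl member has a barrier of 15.4 kcal/mol in electronic energy above the minimum at the reactant end of the path at B3LYP-D3(BJ)/def2-SVP in the gas phase for the cyclopentyl member. The 4-bromophenyl member has a barrier of 14.2 kcal/mol in electronic energy above the minimum at the reactant end of the path at B3LYP-D3(BJ)/def2-SVP in the gas phase for the 4-bromophenyl member.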